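Read the two molecules with me as drawn, and look at what sits on each reacting atom: `O=C1CC[N+:9](=[CH2:7])[N-:8]1.Clc1ccc([C:3]#[CH:5])cc1>>O=C1CC[N:9]2[CH2:7][CH:5]=[C:3](c3ccc(Cl)cc3)[N:8]12`. As drawn, from left to right, this step is a 1,3-dipolar cycloaddition of an azomethine imine to an alkyne. What do you find at the reacting atoms of the azomethine imine? Its five-membered ring holds N8 and N9, bonded to each other, plus a carbonyl carbon and two methylene carbons. N8 carries the formal negative charge and has the carbonyl carbon as its other neighbour. N9 carries the formal positive charge, a ring methylene, and a double bond out of the ring to C7, a methylene end with two hydrogens. And the alkyne? C3 bears a phenyl ring with chlorine para to the alkyne, while C5 is the terminal carbon and bears one hydrogen. Which bonds must change? Two bonds form: C7-C5 joins the methylene end to the terminal carbon, and N8-C3 joins the negative nitrogen to the carbon bearing the phenyl ring. C7-N9 drops to a single bond. C5-C3 is a triple bond in the alkyne and a double bond in the product. What is new in the product? You now see a second five-membered ring of N8, C3, C5, C7 and N9, sharing both nitrogens with the first ring, and both formal charges are gone.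

Gas phase, electronic energies, barriers from the separated molecules; the geometries come from B3LYP-D3(BJ)/def2-SVP. The barrier of this step: 11.9 kcal/mol at B3LYP/def2-SVP; 3.1 kcal/mol at B3LYP-D3(BJ)/def2-SVP; the move, -8.8 kcal/mol. For that change the class's median is -8.6 kcal/mol over 392 steps computed alike; eight of ten lie between -10.1 kcal/mol and -7.3 kcal/mol; this step lies inside that span. The barrier at B3LYP-D3(BJ)/def2-SVP of a next step computed alike is estimated by its barrier at B3LYP/def2-SVP with the class's median added, give or take 1.5 kcal/mol: in eight of ten cases or more a counted step stayed within the allowance. By themselves this step's two barriers differ by 8.8 kcal/mol; the class's median added gives a sum of 3.3 kcal/mol, 0.2 kcal/mol away: within the allowance. This step belongs to the 392 steps counted.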